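`O=c1o[cH:1][cH:9][cH:5][c:6]1C(F)(F)F.CO[C:3]#[C:4]C>>CO[C:3]1=[C:4](C)[C@:6]2(C(F)(F)F)C(=O)O[C@H:1]1[CH:9]=[CH:5]2`

`O=c1o[cH:1][cH:9][cH:5][c:6]1C(F)(F)F.CS[C:3]#[C:4]C>>CS[C:3]1=[C:4](C)[C@:6]2(C(F)(F)F)C(=O)O[C@H:1]1[CH:9]=[CH:5]2`

As drawn, from left to right, either reaction is a Diels-Alder reaction of a 2-pyrone with an alkyne.

One group separates the two reactions: the methoxy member carries a methoxy group on C3 of the alkyne, and the methylthio member carries a methylthio group on that same atom. Everything else in the drawings is common to both. C3 is joined by a triple bond to C4, and C4 bears a methyl group. The other molecule, identical in both members, is a pyrone bearing a trifluoromethyl group. Its six-membered ring holds the ring oxygen, the carbonyl carbon and the four carbons C1, C9, C5 and C6. C1 is bonded to the ring oxygen and carries a hydrogen; C6 is bonded to the carbonyl carbon and carries the trifluoromethyl group. In both members two bonds form, C6-C4 and C1-C3, and no bond breaks as drawn. The triple bond C4-C3 drops to a double bond. Within the pyrone ring, C6-C5 and C9-C1 each drop to a single bond, and C5-C9 rises to a double bond. The varied group thus stands directly on an atom that gains a bond. The products are bicyclic lactones with C1 and C6 as bridgeheads, linked by three two-atom bridges: the ring oxygen with the carbonyl carbon, C9 with C5, and C3 with C4.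

A barrier means, for both members, the height above the separated molecules; a gap is called only where it is larger than 1.0 kcal/mol; the barriers are told in electronic energy, in the gas phase; one set of geometries, from B3LYP-D3(BJ)/def2-SVP, serves both levels.

At B3LYP-D3(BJ)/def2-SVP, the methoxy member has a barrier of 15.8 kcal/mol and the methylthio member one of 17.1 kcal/mol: the two lie 1.3 kcal/mol apart, and the methoxy member has the lower barrier.

At ωB97M-V/def2-TZVP the calculation gives 23.6 kcal/mol for the methoxy member and 22.3 kcal/mol for the methylthio member; the methylthio member's is the lower by 1.3 kcal/mol.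

Set against B3LYP-D3(BJ)/def2-SVP, ωB97M-V/def2-TZVP moves the methoxy member's barrier by +7.8 kcal/mol and the methylthio member's by +5.2 kcal/mol; the gap, the methylthio member's barrier less the methoxy member's, goes from +1.3 kcal/mol to -1.3 kcal/mol: a move of 2.6 kcal/mol.

Among 533 counted pairs that 315 reactions of the class form, a single barrier moves by a median of 4.6 kcal/mol, the gap of a pair by a median of 0.6 kcal/mol, signs left aside; eight of ten gaps keep within 1.4 kcal/mol; 344 of the pairs have a gap that is called at B3LYP-D3(BJ)/def2-SVP: at ωB97M-V/def2-TZVP the order is kept in 251 of these, turned round in 14 and too close to call in 79; this pair is one of those counted.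

Turning to a further pair of the class, the estimate of the gap at ωB97M-V/def2-TZVP is the gap at B3LYP-D3(BJ)/def2-SVP, to within 1.4 kcal/mol in eight cases of ten; against a gap's 0.6 kcal/mol, a barrier's own median move is 4.6 kcal/mol: twice as much or more; these numbers leave aside how near either level comes to the truth.

For this pair the gap's move is 2.6 kcal/mol: beyond the 1.4 kcal/mol of eight in ten; and the order is turned round: the lower barrier is the methoxy member's at B3LYP-D3(BJ)/def2-SVP and the methylthio member's at ωB97M-V/def2-TZVP.

How often such an estimate holds was counted on some computed cases of the class; for further cases it may hold less often.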